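Here is today's step; read it with me from left to right: `[O-:11][C@:5](C[C@H](c1cccc(c1)OCc1sc(nc1C)-c1ccccc1Cl)C1CC1)([NH2+:3]CCC)OCC(F)(F)F.[c:9]1([nH:10]cccc1)=[O:1]>>c1cccc(-c2nc(c(COc3cccc([C@H](C4CC4)C[C@@:5]([NH:3]CCC)(OCC(F)(F)F)[OH:11])c3)s2)C)c1Cl.[n:10]1cccc[c:9]1[OH:1]`. The forecaster thought that the pyridone would act as a shuttle with two working ends. What can you read off the drawing? In the substrate C5 is bonded to O11, which bears a formal negative charge, and to N3, which bears a formal positive charge. The pyridone holds H10 on N10, and C9 carries O1. The labels tell you that O11-H10 and H3-O1 form, while N3-H3 and N10-H10 break. The change drawn is a proton relay by way of 2-pyridone which converts a zwitterionic tetrahedral adduct into the neutral one.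

And the energy? The forecaster argued that charge separation across a single carbon would be poorly stabilised in the gas phase. It reasoned that O11 would be a very strong base and that the ammonium nitrogen would be a strong acid. It expected that neutralising these charges would release far more energy than the tautomerisation of the pyridone would cost. It also expected zero-point loss in the transferring modes to shave the barrier further.

Where did it put the highest point? The forecaster expected that point to lie along the transfer of H3 from N3 to O1. It reasoned that a step releasing energy should have an early highest point. It expected N3-H3 to be only moderately stretched there, and it expected H3-O1 to be long.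

Now you can turn to the numbers. Behind geometries and energies stands a neural network potential named OrbMol v2. Counting starts at the reactant-side minimum, with gas-phase free energy (1 atm, 298 K, Grimme's treatment of low modes); at the start of the path the molecules form a single complex. How high is the barrier, then? The computation gives a barrier that comes to 1.2 kcal/mol. The blind guess of 3.0 kcal/mol for the barrier was 1.8 kcal/mol too high. Just one starting conformer and arrangement of the partners was followed.

Next, the transition state itself. GFN2-xTB yielded the bond orders, of Wiberg's kind. Begin with H10 on the pyridone nitrogen. In the reactant you have N10-H10 measuring 1.05 Å at the reactant end, and the saddle point shows N10-H10 at 1.30 Å at the saddle point. What about O11, the oxygen that receives H10? The transition state has O11-H10 at 1.20 Å in the transition structure, and the product shows O11-H10 at 0.99 Å at the path's product end. In bond orders the saddle point has N10-H10 with a bond order of 0.42 at the saddle point and O11-H10 with a bond order of 0.45. What of the bonds between heavy atoms at the two oxygens? Here you read C5-O11 with a bond order of 1.13 and O1-C9 with a bond order of 1.39.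

Now H3. Its two bonds at the saddle point carry N3-H3 with a bond order of 0.68 and H3-O1 with a bond order of 0.21. On the nitrogen side the calculation finds N3-H3 measuring 1.05 Å at the start of the path, and the optimised saddle point has N3-H3 at 1.11 Å in the transition structure. The guess of 1.17 Å for N3-H3 was 0.06 Å too long. Set beside the other proton, N10-H10 in the transition structure, 1.30 Å, is longer than N3-H3, 1.11 Å. The guess that the highest point would lie along the transfer of H3 did not hold: H10 is the proton in mid-transfer there, while H3 is still mostly on N3. Then the bond to O1: the product has an H3-O1 length of 1.00 Å at the product end, and the transition state has H3-O1 of length 1.46 Å in the transition state. The forecast of 1.40 Å for H3-O1 turned out 0.06 Å too short. The potential approximates ωB97M-V with def2-TZVPD. To match DFT on steps of this kind, the energy of the saddle point was lowered by three tenths of a kcal/mol.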